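The bonds to make and to break can be read off the drawn reaction, `CC[S:5]C.N#Cc1cccc([C:9](=[O:8])[O:2][OH:1])c1>>CC[S@@:5](C)=[O:1].N#Cc1cccc([C:9]([OH:8])=[O:2])c1`: S5-O1 and H1-O8 form, while O1-H1 and O1-O2 break. As drawn, from left to right, this step is an oxidation of a sulfide or thiophene at sulfur by a peracid.

The sulfide is `CC[S:5]C`, ethyl methyl sulfide. S5 carries an ethyl group and a methyl group, and these are its two neighbours: the methylene carbon of the ethyl group on one side, the methyl carbon on the other. The peracid is `N#Cc1cccc([C:9](=[O:8])[O:2][OH:1])c1`. Its chain runs from a benzene ring through C9 to O2 and on to O1, and H1 sits at the end of that chain on O1. C9 is the carbonyl carbon: it is double-bonded to O8, single-bonded to O2, and attached directly to the ring. The ring bears a cyano group in the meta position relative to C9, with one ring carbon between the two substituted carbons.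

Now trace the atoms into the products. O1 stands between O2 and H1 in the peracid and parts from both: O1-O2 breaks, O1-H1 breaks, and S5-O1 forms. The sulfur product is `CC[S@@:5](C)=[O:1]`, ethyl methyl sulfoxide. S5 now has three neighbours, the same ethyl and methyl groups plus O1, drawn with a double bond to sulfur, and S5 is drawn with one definite configuration. H1 goes across to O8, which carries no hydrogen in the peracid, and H1-O8 forms. The other product is `N#Cc1cccc([C:9](=[O:2])[OH:8])c1`, the matching carboxylic acid. Inside its acid group the two oxygens have swapped roles: O2-C9 rises to a double bond, and C9-O8 drops to a single bond. The ring, the cyano group, the ethyl group and the methyl group come through unchanged as drawn. All of these changes belong to the same step, and the atoms involved are S5, O1, O2, C9, O8 and H1.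

A bond's progress is the share made of its change in Wiberg bond order from end to end of the path; the energies, electronic, in the gas phase, at B3LYP-D3(BJ)/def2-SVP, count from the complex of the two partners. This step's barrier is 12.0 kcal/mol and its reaction energy -44.4 kcal/mol. At the saddle point S5-O1 measures 2.23 Å (bond order 0.40), H1-O8 measures 1.74 Å (bond order 0.11), O1-H1 measures 1.00 Å (bond order 0.75) and O1-O2 measures 1.77 Å (bond order 0.55). On the mean the four forming and breaking bonds have come 22% of their way at the saddle point; the 78 steps of its class computed alike show a median of 26%, eight of ten between 21% and 32%: this step lies at the lower edge of that span, within a point of its end. Of these steps the half with a reaction energy of -41.9 kcal/mol or under has its saddle points at a median of 24%, the other half at 28%: in this class the bonds have come less far at the saddle points of the more downhill steps; this step is of the more downhill half. Its class beside two others computed alike, in the order of their median reaction energies; each gives that median and the median of how far the bonds have come at the saddle points: this step's class, 78 steps: -41.9 kcal/mol, 26%; a 1,3-dipolar cycloaddition of a diazo compound to an alkene, 675 steps: -23.3 kcal/mol, 34%; a [2+2] cycloreversion of a cyclobutanone to a ketene and an alkene, 35 steps: +22.7 kcal/mol, 52%. Within 6 points of the median of this step's class: there lie eight of ten or more of its steps, and so much a next step of the class has to allow for; less far the more downhill that next step is. Oxidised sulfur needs a larger basis than def2-SVP. With the geometries unchanged, a better level, ωB97M-V/def2-TZVP, gives this step a reaction energy of -55.1 kcal/mol. At ωB97M-V/def2-TZVP the median reaction energy for this step's class would be about -52 kcal/mol in place of -41.9 kcal/mol. At ωB97M-V/def2-TZVP the median reaction energy for the 1,3-dipolar cycloaddition of a diazo compound to an alkene would be about -31 kcal/mol in place of -23.3 kcal/mol.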